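Which bonds change in the step `CS[C:4](=[S:3])[O:7][c:6]1ccc(-c2ccccn2)cc1>>CS[C:4]([S:3][c:6]1ccc(-c2ccccn2)cc1)=[O:7]`, what barrier does the step carry, and what allowance belongs to a next step of its class?

C6-S3 has to be made and C6-O7 has to be broken. The step drawn here, read from left to right, is a 1,3 shift of an aryl group from oxygen to sulfur in O-aryl thiono compounds.

The reactant `CS[C:4](=[S:3])[O:7][c:6]1ccc(-c2ccccn2)cc1` is a thiocarbonyl compound whose central carbon, C4, bears three heteroatoms: S3 by a double bond, O7 by a single bond, and the sulfur of a methylthio group by a single bond. S3 has C4 as its one neighbour. O7 links C4 to C6, a carbon of a benzene ring. The two ring neighbours of C6 each bear a hydrogen atom. The ring carbon opposite C6 carries a pyridine ring, joined through the pyridine carbon next to the ring nitrogen. No atom of the reactant carries a formal charge.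

In the product `CS[C:4](=[O:7])[S:3][c:6]1ccc(-c2ccccn2)cc1` the new bond C6-S3 joins the benzene ring to S3. O7-C4 rises to a double bond, and C4-S3 drops to a single bond. S3 now bears C4 and C6, O7 is a carbonyl oxygen on C4, and C6 has S3 in the place of O7.

Counted from the reactant at its lowest located minimum: electronic energies, gas phase, geometries from B3LYP-D3(BJ)/def2-SVP throughout. At B3LYP-D3(BJ)/def2-SVP this step's barrier is 39.8 kcal/mol, at B3LYP-D3(BJ)/def2-TZVP 37.6 kcal/mol: a move by -2.2 kcal/mol. In its class the 253 steps computed alike have a median move of -2.3 kcal/mol; the middle eight tenths reach from -2.5 kcal/mol to -1.9 kcal/mol: this step lies inside that span. The class's median added to the barrier at B3LYP-D3(BJ)/def2-SVP estimates the barrier at B3LYP-D3(BJ)/def2-TZVP for a next step computed alike, 0.4 kcal/mol being the allowance: it held in eight of ten or more of these steps. The bare distance between this step's two barriers is 2.2 kcal/mol; counting the median in, the sum is 37.5 kcal/mol, the distance 0.1 kcal/mol: within the allowance. This step is one of the 253 steps counted.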